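`C[c:9]1[n:10][n:3][cH:11][n:8][n:4]1.C[CH:7]=[CH2:2]>>C[C@:9]12[N:10]=[N:3][C@H:11]([N:8]=[N:4]1)[CH2:2][C@@H:7]2C`

`C[c:9]1[n:10][n:3][cH:11][n:8][n:4]1.C[Se][CH:7]=[CH2:2]>>C[Se][C@H:7]1[C@@:9]2(C)[N:10]=[N:3][C@H:11]([N:8]=[N:4]2)[CH2:2]1`

Read from left to right, both reactions drawn here are of one class: each is a Diels-Alder reaction of an azine with an alkene or allene.

Both reactions start from one azine, a methyl-substituted tetrazine, whose six-membered ring holds four nitrogens and two carbons. Its ring carbons are C9, which bears a methyl group, and C11, which bears a hydrogen; N10 and N3 link them on one side, N4 and N8 on the other. The partner in each reaction is a terminal alkene, with the methylene end C2 double-bonded to C7. In both reactions two bonds form, C9-C7 and C11-C2. C7-C2 drops to a single bond, as do C9-N4, C9-N10, N8-C11 and N3-C11, while N4-N8 and N10-N3 rise to double bonds. In the drawing, no pair of bonded atoms comes apart. The one group that is changed sits on C7, an atom that gains a bond: a methyl group in the methyl member, and a methylseleno group, attached through selenium, in the methylseleno member. Each product is a bicycle with C9 and C11 as bridgeheads, joined by three two-atom bridges: N10-N3, N4-N8 and C7-C2. The changed group stays on C7, now bonded to C9 and C2.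

The geometries come from B3LYP-D3(BJ)/def2-SVP for both kinds of energy, the harmonic frequencies from the same level; the zero of both barriers is the separated molecules; at 1.0 kcal/mol or less a gap counts as too close to call; all barriers here come from one level, B3LYP-D3(BJ)/def2-SVP, in the gas phase; a zero-point-corrected energy holds the electronic energy and the zero-point energy of the harmonic vibrations. In electronic energy, the methyl member has a barrier of 9.7 kcal/mol and the methylseleno member one of 8.7 kcal/mol, a gap of 1.0 kcal/mol: too close to call. The methyl member's barrier stands at 12.0 kcal/mol and the methylseleno member's at 10.6 kcal/mol in the zero-point-corrected energy, a gap of 1.4 kcal/mol with the methylseleno member as the lower. From electronic energy to the zero-point-corrected energy the methyl member's barrier moves by +2.3 kcal/mol and the methylseleno member's by +1.9 kcal/mol; taken as the methylseleno member's barrier less the methyl member's, the gap is -1.0 kcal/mol in electronic energy and -1.4 kcal/mol in the zero-point-corrected energy, a move of 0.4 kcal/mol. Among 406 counted pairs that 314 reactions of the class form, a single barrier moves by a median of 1.7 kcal/mol, the gap of a pair by a median of 0.2 kcal/mol, signs left aside; eight of ten gaps stay within 0.4 kcal/mol; 254 of the pairs have a gap that is called in electronic energy: in the zero-point-corrected energy the order is kept in 242 of these, turned round in none and too close to call in 12; this pair is among those counted. Turning to a further pair of the class, the gap in the zero-point-corrected energy is estimated as the gap in electronic energy, plus or minus 0.4 kcal/mol in eight cases of ten; a single barrier is another matter: its median move, 1.7 kcal/mol, is at least twice the gap's, 0.2 kcal/mol; how true the harmonic treatment is lies outside these numbers. This pair's own move of the gap, 0.4 kcal/mol, lies within the 0.4 kcal/mol that covers eight cases of ten; too close to call in electronic energy, the pair's order is called in the zero-point-corrected energy: the methylseleno member has the lower barrier.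

How often such an estimate holds was counted on some computed cases of the class; for further cases it may hold less often.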